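Look at the two ends of the chain in `c1ccc([C:6]#[N+:4][N-:3][C:1](c2cccnc2)=[O:5])cc1>>c1ccc(-[c:6]2[o:5][c:1](-c3cccnc3)[n:3][n:4]2)cc1`: a phenyl group sits on C6, and a pyridine ring sits on C1, joined through the ring carbon two bonds away from its nitrogen.

As drawn, from left to right, this step is a ring closure of an N-acyl nitrile imine to a 1,3,4-oxadiazole.

What is the left-hand molecule, then? You have an open chain of four atoms between the two rings, running C6, N4, N3, C1, with O5 on C1 as a carbonyl oxygen. C6 and N4 are joined by a triple bond. N4 bears a formal positive charge, its neighbour N3 bears a formal negative charge, and the molecule as a whole is neutral.

And the right-hand molecule? It carries no formal charges, and its central ring has five atoms: one oxygen, two nitrogens and two carbons. The phenyl group stands on one of those carbons and the pyridine ring on the other.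

Which bond is new? C6-O5 forms, and it closes that ring. Which bond is gone? None: every pair of atoms bonded on the left is bonded on the right as well.

What becomes of the multiple bonds? Write the ring with localised double bonds and you can read it off. C1-O5 drops to a single bond, and N3-C1 rises to a double bond. C6-N4, triple on the left, is a double bond on the right.

Now count neighbours at the two atoms that meet. C6 has two on the left, the phenyl group and N4, and three on the right, with O5 added. O5 has one on the left, C1, and two on the right, C1 and C6.

Each reaction energy is taken between the reactant and the product, each at its lowest located minimum; one set of geometries, optimised at B3LYP-D3(BJ)/def2-SVP, serves both levels; all energies are electronic energies in the gas phase.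

For this step the calculation gives a reaction energy of -36.6 kcal/mol at M06-2X/def2-TZVP and of -39.9 kcal/mol at ωB97M-V/def2-TZVP: a shift of -3.3 kcal/mol.

Over 134 counted steps of this class, the shift has a median of -3.3 kcal/mol, eight of ten from -3.6 kcal/mol to -3.1 kcal/mol; this step, one of those counted, lies inside that span.

With a further step of this class in hand, the class's rule gives that step's reaction energy at ωB97M-V/def2-TZVP as the one at M06-2X/def2-TZVP less 3.3 kcal/mol, with a margin of 0.3 kcal/mol, that span's farthest reach from its median; the margin tells how well the one level can stand in for the other in this class, not how accurate either is.

On this step -36.6 kcal/mol less 3.3 kcal/mol gives -39.9 kcal/mol, which is the value computed at ωB97M-V/def2-TZVP to the tenth.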